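`Cc1ccc([C@@H:6]([F:1])[CH2:4][SiH3:5])cc1`

The reactant carries its reacting groups on two neighbouring carbons. C6 bears the fluorine F1, one hydrogen and a benzene ring with a methyl group in the para position. C4, the next carbon, is a methylene carbon that bears the silyl group with Si5. The atoms F1, C6, C4 and Si5 thus form a chain of four. The reaction as drawn is `Cc1ccc([C@@H:6]([F:1])[CH2:4][SiH3:5])cc1>>Cc1ccc([CH:6]=[CH2:4])cc1.[F:1][SiH3:5]`. As drawn, from left to right, this step is a four-centre beta-elimination of a 2-substituted ethylsilane. Two bonds break, C6-F1 and Si5-C4, and one new bond forms, Si5-F1. C4-C6 rises to a double bond. The ring and its methyl group stay on the alkene, and the silicon leaves with the fluorine as a separate small molecule.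

How high is the saddle point between these structures? Does one number describe that height, or does the number move with the method used for the energy? And where does the step lead?

A barrier is a difference between two energies, so it comes with a zero, a kind of energy, a level and a medium. Throughout, barriers are counted from the reactant at its lowest located minimum; unless something else is named they are given in electronic energy, in the gas phase, at ωB97M-V/def2-TZVP//B3LYP-D3(BJ)/def2-SVP. For this saddle point, the calculation gives a 29.2 kcal/mol barrier in electronic energy above the reactant at its lowest located minimum at ωB97M-V/def2-TZVP//B3LYP-D3(BJ)/def2-SVP in the gas phase.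

Now the structures stay fixed, and only the method for the energy changes. On the geometries optimised at B3LYP-D3(BJ)/def2-SVP, the saddle point's and those of the minima on both sides, the barrier in electronic energy above the reactant at its lowest located minimum in the gas phase comes to 30.4 kcal/mol at B3LYP-D3(BJ)/def2-SVP, 35.7 kcal/mol at M06-2X/6-31G(d), 32.8 kcal/mol at PBE0-D3(BJ)/def2-SVP, 31.1 kcal/mol at ωB97X-D/def2-TZVP and 29.2 kcal/mol at ωB97M-V/def2-TZVP. The reference for comparing these values is the level at which the geometries were optimised. Measured from that reference, going from B3LYP-D3(BJ)/def2-SVP to M06-2X/6-31G(d)//B3LYP-D3(BJ)/def2-SVP, in electronic energy in the gas phase, raises the barrier, counted from the reactant at its lowest located minimum, by 5.3 kcal/mol. In the second comparison, going from B3LYP-D3(BJ)/def2-SVP to PBE0-D3(BJ)/def2-SVP//B3LYP-D3(BJ)/def2-SVP, in electronic energy in the gas phase, raises the barrier, counted from the reactant at its lowest located minimum, by 2.4 kcal/mol. In the third comparison, going from B3LYP-D3(BJ)/def2-SVP to ωB97X-D/def2-TZVP//B3LYP-D3(BJ)/def2-SVP, in electronic energy in the gas phase, moves the barrier, counted from the reactant at its lowest located minimum, by 0.7 kcal/mol, which counts as about the same.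

The remaining question concerns the far end of the path, where the alkene and the small silicon molecule have formed. The step has a -15.3 kcal/mol reaction energy in electronic energy between the minima at the two ends of the path at B3LYP-D3(BJ)/def2-SVP in the gas phase. The step also has a -18.3 kcal/mol reaction energy in electronic energy between the minima at the two ends of the path at ωB97M-V/def2-TZVP//B3LYP-D3(BJ)/def2-SVP in the gas phase.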